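In `[N-:7]=[N+:1]=[O:6].C1CC([CH:2]=[CH2:8])C1>>C1CC([C@@H:2]2[O:6][N:1]=[N:7][CH2:8]2)C1`, two bonds have to be made, O6-C2 and N7-C8, and no pair of atoms bonded on the left stands unbonded on the right. As drawn, from left to right, this step is a 1,3-dipolar cycloaddition of nitrous oxide to an alkene. On the left, nitrous oxide, `[N-:7]=[N+:1]=[O:6]`, is an open chain of three atoms with N1 at its centre and O6 and N7 as its termini, drawn with a positive formal charge on N1 and a negative one on N7. The alkene, `C1CC([CH:2]=[CH2:8])C1`, is vinylcyclobutane, with the double bond between C2 and C8. The cyclobutane ring stands on C2, the carbon that takes O6; C8, which takes N7, is an unsubstituted methylene end. On the right stands one molecule, `C1CC([C@@H:2]2[O:6][N:1]=[N:7][CH2:8]2)C1`, a five-membered ring of O6, N1, N7, C8 and C2 that carries the cyclobutane ring as its substituent. O6-N1 drops to a single bond. C2-C8 drops to a single bond. The product is drawn with no formal charges, and C2 is a stereocentre in it, drawn in one configuration. Throughout this class two molecules become one; the two reaction energies told here are taken between the separate, relaxed molecules of the two sides, as the product side's energy less the reactant side's; the level is B3LYP-D3(BJ)/def2-SVP in the gas phase, for geometries and harmonic frequencies too. The electronic reaction energy of this step, -10.3 kcal/mol, becomes -6.9 kcal/mol with zero-point energy: the correction amounts to +3.4 kcal/mol. Every vibration keeps some energy even at absolute zero, its zero-point energy; one molecule made from two has more vibrations than the two had together. Over all 22,029 computed steps in which two molecules become one, whatever their class, none larger than 28 non-hydrogen atoms, +4.5 kcal/mol is the median correction, and from +3.4 kcal/mol to +5.6 kcal/mol lie four in five; for a step whose class is not counted, that gives: electronic reaction energy plus 4.5 kcal/mol, margin 1.1 kcal/mol. That count is mostly of cycloadditions, though, and a whole class of any kind can lie outside its margin. Narrowed to this class (152 counted steps) the median correction is +3.0 kcal/mol and four in five fall between +2.5 kcal/mol and +3.4 kcal/mol; this step lies at the upper end of that range. To estimate the reaction energy with zero-point energy of a further step of this class, add 3.0 kcal/mol to its electronic reaction energy and allow 0.5 kcal/mol (how far that range reaches from its median); both margins are on the correction between the two kinds of energy, neither on the level's own error. For this step the coarser estimate is -5.8 kcal/mol, the computed value -6.9 kcal/mol: 1.1 kcal/mol away, inside the coarser rule's margin of 1.1 kcal/mol. The class's rule, worked likewise: -10.3 kcal/mol plus 3.0 kcal/mol gives -7.3 kcal/mol, 0.4 kcal/mol from the computed -6.9 kcal/mol, inside the class's margin of 0.5 kcal/mol; on this step the class's rule is the closer of the two.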